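Student: In `O=[C:1]=[CH2:7].c1coc([C:9]#[CH:4])c1>>O=[C:1]1[CH2:7][CH:4]=[C:9]1c1ccco1`, how far along its path does the saddle point lie, and where does that stand among steps of the same kind?

Tutor: Begin with the bonds, and read them off the labels. Two have to be made: C7-C4 and C1-C9. Neither exists in the starting molecules. Nothing comes apart completely, and the two other changes happen inside bonds that are already there. C7-C1 drops to a single bond, and C9-C4 drops to a double bond. The step drawn here, read from left to right, is a [2+2] cycloaddition of a ketene with an alkyne to a cyclobutenone.

Now take the molecules one at a time and see what stands at each of these four atoms. In the ketene `[CH2:7]=[C:1]=O`, the central carbon is C1. It has a double bond to oxygen on one side and a double bond to C7 on the other, and it carries no hydrogen. C7 is the methylene end, with its two hydrogens.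

The alkyne `[CH:4]#[C:9]c1ccco1` has a terminal triple bond, C9-C4. C4 is the open end and carries one hydrogen. C9 is the inner end and carries the furan ring. That ring has five members, four carbons and one oxygen. The ring carbon attached to C9 is bonded directly to the ring oxygen.

Next, pair the ends. The methylene end of the ketene joins the hydrogen-bearing end of the alkyne through C7-C4. The central carbon of the ketene joins the furan-bearing end of the alkyne through C1-C9. The cyclobutenone `O=[C:1]1[CH2:7][CH:4]=[C:9]1c1ccco1` has a ring of four carbons. Going round it, C1 is bonded to C7, C7 to C4, C4 to C9, and C9 back to C1.

Look at what each atom holds in that product. C1 keeps its oxygen as the carbonyl group. C7 keeps its two hydrogens and stands between C1 and C4. C4 keeps its hydrogen and has the ring double bond to C9. C9 keeps the furan ring, which therefore stands directly on the ring double bond, next to the carbonyl carbon. The furan ring is drawn unchanged in the product.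

How far a bond has come means the share that it has made of its change in Wiberg bond order between the path's two ends; energies are electronic, at B3LYP-D3(BJ)/def2-SVP, in the gas phase, counted from the complex of the two partners. 29.5 kcal/mol up to the saddle point, -40.2 kcal/mol from end to end of the path. At the saddle point C7-C4 measures 2.51 Å (bond order 0.28) and C1-C9 measures 1.74 Å (bond order 0.57). There the two forming bonds have come 42% of their way on the mean; in its class, 39 steps computed alike, the median is 42% and eight of ten lie between 29% and 46%: this step lies inside that span. Cut in two at their median reaction energy, -40.0 kcal/mol, these steps part so: the more downhill half has its saddle points at a median of 36%, the other half at 45%: in this class the bonds have come less far at the saddle points of the more downhill steps; this step is of the more downhill half. Taken class by class, 154 classes computed alike: the classes' saddle points lie at a median of 26% in the third with the most downhill median reaction energies (-108.0 kcal/mol to -35.0 kcal/mol), 39% in the middle third, 51% in the third at the uphill end (-10.0 kcal/mol to +38.3 kcal/mol); this step's class, at -40.0 kcal/mol, belongs to the first third; for related steps textbooks know this direction, the more downhill the earlier the saddle point, as the Hammond postulate. Over the steps of this step's class the bond in C7-C4's place is the further along at the saddle point in 0 of every 100, the one in C1-C9's place in 97; in 3 the two are level or no call can be made; in this step C1-C9 is the further along. Within 13 points of the median of this step's class: there lie eight of ten or more of its steps, and so much a next step of the class has to allow for; less far the more downhill that next step is.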